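The forecaster could see the two drawn molecules, the product, the list of bonds that change, and the method and medium of the calculation. It could see no energy, no length and no bond order. The starting pair is read off the drawing: partner A is `C[C:8](=O)[C:3](N)=O`, which bears C3 and C8, and partner B is `[H]/[N:7]=[CH:5]\C`, which bears C5 and N7. In partner A the ketone carbon C8 is joined directly to the carbamoyl carbon C3. In partner B the carbon C5 is doubly bonded to N7, which carries one hydrogen. In the product `C[C:8](=O)[C@H:5](C)[NH:7][C:3](N)=O` the atoms C5 and N7 stand between C8 and C3. The C8-C5 bond forms, the C3-N7 bond forms, and the C3-C8 bond breaks. The C5-N7 bond drops to a single bond. The four reacting atoms make up a ring of four at the saddle point.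

The forecaster reasoned that the lone pair on N7 made it the most nucleophilic site present. It thought that C3 would be an electrophilic carbonyl carbon next to a second carbonyl group, so the C3-N7 contact should be the closer of the two new contacts at the saddle point. The forecaster judged that C8 and C5 were only weakly activated toward each other, so their bond was expected to stay long there. The forecaster argued that the orbitals of a four-membered cyclic arrangement would be poorly aligned for the exchange and that the conjugation of the two carbonyl groups would be disturbed on the way. A high barrier was expected on those grounds. The forecaster also thought that the exchange of a weak bond between two carbonyl carbons for an amide bond and a new carbon-carbon bond should release energy. That release was expected to place the transition state midway between the complex and the product.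

The geometry of the saddle point comes first. The optimised structure has C8-C5 at 1.75 Å at the transition state, against C8-C5 at 1.54 Å at the product end of the path. The blind forecast of 2.30 Å for C8-C5 at the transition state is 0.55 Å longer than the calculated value. The other new contact appears with C3-N7 at 2.15 Å, and at the end of the reaction the calculation finds C3-N7 at 1.39 Å at the product end of the path. For this nitrogen contact, the blind forecast of 1.80 Å for C3-N7 at the transition state is 0.35 Å shorter than the calculated value. The bond between the two carbonyl carbons starts with C3-C8 at 1.55 Å at the reactant end of the path and is found with C3-C8 at 1.94 Å at the transition state.

How far each bond has come is a question of bond order, and a convention is needed: by bond order is meant the Wiberg bond order in the IAO basis, by charge the IAO charge, at B3LYP-D3(BJ)/def2-SVP. On that scale C8-C5 has covered 64% of the way to its product bond order at the transition state, and C3-N7 has covered 20% of the way to its product bond order. For the breaking bond, C3-C8 has covered 50% of the way to its product bond order. Over the whole set, the three forming and breaking bonds have made 45% of their change in bond order on average. As to the place of the saddle point on the path, the blind forecast that the transition state would be central holds: the transition state is central.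

The energies remain, and they too need a convention: barriers are counted from the complex of the two partners; unless something else is named they are given in electronic energy, in the gas phase, at ωB97M-V/def2-TZVP//B3LYP-D3(BJ)/def2-SVP. The product side is described by a reaction energy of -23.3 kcal/mol in electronic energy between the minima at the two ends of the path at ωB97M-V/def2-TZVP//B3LYP-D3(BJ)/def2-SVP in the gas phase. The climb to the four-membered saddle point is a barrier in electronic energy above the complex of the two partners at ωB97M-V/def2-TZVP//B3LYP-D3(BJ)/def2-SVP in the gas phase that comes to 82.4 kcal/mol. On the height of this climb, the blind forecast of 40.0 kcal/mol for the barrier in electronic energy above the complex of the two partners at ωB97M-V/def2-TZVP//B3LYP-D3(BJ)/def2-SVP in the gas phase lies 42.4 kcal/mol under the calculated value.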